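Start with the reactant, `C=[N:3]/C=[C:9](/C)[C:5](=C)C`. N3 is an imine nitrogen: it carries a terminal methylene group through a double bond and is singly bonded to a vinylic carbon. That carbon is doubly bonded to C9. C9 bears a methyl group and is singly bonded to C5. C5 is the inner carbon of an isopropenyl group, with a methyl group and a terminal methylene of its own. N3 and C5 are thus separated by two carbon atoms in the chain.

Now the product, `C=[N+:3](/C=[C-:9]/C)[C:5](=C)C`. Here the isopropenyl group sits on nitrogen. N3 is drawn with a positive formal charge and has three carbon neighbours. C9 keeps its methyl group and its double bond to the vinylic carbon, and is drawn with a negative formal charge. The bookkeeping is short: C5-N3 forms and C9-C5 breaks. The isopropenyl carbon moves from C9 to N3 within one molecule.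

Three things are open. Where do the atoms stand at points along the way, and what is the energy there? Where on the path is the transition state? How high is the barrier?

Two conventions are needed for what comes next. For the energies, energies are given in electronic energy at B3LYP-D3(BJ)/def2-SVP in the gas phase, unless something else is named, and a barrier is counted from the minimum at the reactant end of the path. For the bonds, bond orders are Wiberg bond orders in the IAO basis and charges are IAO charges.

The place to begin looking is the distance between N3 and C5, set beside the bond that still holds C5 to C9. In the calculation, at 25% of the stretch of the path in which the bonds change the electronic energy at B3LYP-D3(BJ)/def2-SVP in the gas phase is 20.2 kcal/mol above the minimum at the reactant end of the path, with C5-N3 at 2.41 Å (bond order 0.02), C9-C5 at 1.51 Å (0.98).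

Do the two bond changes come as separate events along the path? The computed answer is that along the path the bonds change in one stage. For each bond a marker can be given: C5-N3 reaches half of its change at 58% of the stretch of the path in which the bonds change, and C9-C5 reaches half of its change at 69% of that stretch.

Where is the top of the path? According to the optimised saddle point, the transition state lies at 71% of that stretch. Which of the two bonds has come further there? In the computed structure, at the transition state, C5-N3 is further along than C9-C5. As for its character, judged by how far the bond changes have come, the transition state is late.

What does C5 look like at the top, held between its old partner and its new one? There, at 71% of the stretch of the path in which the bonds change the electronic energy at B3LYP-D3(BJ)/def2-SVP in the gas phase is 82.0 kcal/mol above the minimum at the reactant end of the path, with C5-N3 at 1.56 Å (bond order 0.79), C9-C5 at 1.99 Å (0.48).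

How high is the climb as a whole? The path's own value is an 82.0 kcal/mol barrier in electronic energy above the minimum at the reactant end of the path at B3LYP-D3(BJ)/def2-SVP in the gas phase. A single-point energy on the same geometries yields an 82.2 kcal/mol barrier in electronic energy above the minimum at the reactant end of the path at ωB97M-V/def2-TZVP//B3LYP-D3(BJ)/def2-SVP in the gas phase.

What remains is the product end, where the formal charges of the drawn product sit on N3 and C9. The things to look at are the length of the bond from nitrogen to the isopropenyl carbon, the gap left between C5 and C9, and the energy at which the path arrives. Close to the end, at 98% of the stretch of the path in which the bonds change the electronic energy at B3LYP-D3(BJ)/def2-SVP in the gas phase is 74.7 kcal/mol above the minimum at the reactant end of the path, with C5-N3 at 1.48 Å (bond order 0.91), C9-C5 at 2.45 Å (0.11).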